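`CC(C)(C)O[C@@H:8]1[C:4](C)=[CH:9][O:6]1>>CC(C)(C)O/[CH:8]=[C:4](\C)[CH:9]=[O:6]`

`CC(=O)[C@@H:8]1[O:6][CH:9]=[C:4]1C>>CC(=O)/[CH:8]=[C:4](\C)[CH:9]=[O:6]`

As drawn, from left to right, either reaction is a four-electron ring opening of a 2H-oxete.

The single change between the two starting rings is the group on C8: the tert-butoxy member has a tert-butoxy group there, joined through its oxygen, and the acetyl member has an acetyl group there, joined through its carbonyl carbon. Each starting material is a ring of four atoms, three carbons and one oxygen, with one carbon-carbon double bond in it. Going round the ring, O6 is joined to C8 and C9, C8 is joined to C4, and C4 is double-bonded to C9. C4 carries a methyl group, and C8 and C9 each carry one hydrogen. In both reactions O6-C8 breaks and the ring opens; no bond forms between atoms that were apart. As drawn, C9-C4 drops to a single bond, C4-C8 rises to a double bond, and O6-C9 rises to a double bond. The changed group sits directly on a reacting atom, the carbon that loses its bond to O6. Both products are open chains, with C9 and O6 now an aldehyde group on C4. The tert-butoxy member ends with its tert-butoxy group on C8 of the new alkene, and the acetyl member ends with its acetyl group in that place, as a ketone.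

Which barrier is the lower is said only for gaps over 1.0 kcal/mol; the kind of energy and the medium stay the same throughout: electronic energy, in the gas phase; both members' barriers are counted from the reactant at its lowest located minimum; each structure is the one optimised at B3LYP-D3(BJ)/def2-SVP, whatever the level of its energy.

The tert-butoxy member's barrier stands at 16.5 kcal/mol and the acetyl member's at 34.3 kcal/mol at M06-2X/def2-TZVP; the gap is 17.8 kcal/mol, and the lower barrier is the tert-butoxy member's.

The barriers at ωB97M-V/def2-TZVP are 14.2 kcal/mol for the tert-butoxy member and 31.4 kcal/mol for the acetyl member: the two lie 17.2 kcal/mol apart, and the tert-butoxy member has the lower barrier.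

Between M06-2X/def2-TZVP and ωB97M-V/def2-TZVP the two barriers move by -2.3 kcal/mol (the tert-butoxy member) and -2.9 kcal/mol (the acetyl member); the gap, the acetyl member's barrier less the tert-butoxy member's, goes from +17.8 kcal/mol to +17.2 kcal/mol: a move of 0.6 kcal/mol.

Taking the counted pairs of the class together, 367 pairs of 263 reactions, the median size of a barrier's move is 2.6 kcal/mol, that of a gap's move 0.2 kcal/mol; 0.4 kcal/mol or less is the move of eight gaps in ten; 295 of the pairs have a gap that is called at M06-2X/def2-TZVP: at ωB97M-V/def2-TZVP the order is kept in 287 of these, turned round in none and too close to call in 8; this pair is among those counted.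

With a further pair of the class in view, what the gap is at M06-2X/def2-TZVP serves as the estimate at ωB97M-V/def2-TZVP, and eight of ten stay within 0.4 kcal/mol of that; a barrier by itself moves by 2.6 kcal/mol in the median, at least twice as far as a gap (0.2 kcal/mol); these numbers leave aside how near either level comes to the truth.

Worked on this pair: a move of 0.6 kcal/mol, beyond the allowance of 0.4 kcal/mol; the order of the two holds, with the tert-butoxy member the lower at M06-2X/def2-TZVP as at ωB97M-V/def2-TZVP.

How often such an estimate holds was counted on some computed cases of the class; for further cases it may hold less often.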